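In the reaction `COC(=O)C[S@@:4]([CH2:5][C:1](C)=[CH2:3])=[N:9]C(C)=O>>COC(=O)C[S:4][N:9](C(C)=O)[CH2:3][C:1](C)=[CH2:5]`, the sulfur atom S4 carries three groups. One is a methylene unit that leads to a methyl ester. Another is N9, joined to S4 by a double bond as drawn and bearing an acetyl group. The third is the allyl unit, attached through C5, whose neighbour C1 carries a methyl group and a double bond to the terminal methylene C3.

As drawn, from left to right, this step is a [2,3] rearrangement of an allyl sulfilimine to an N-allyl sulfenamide.

Comparing the two sides, C3-N9 forms and C5-S4 breaks in the same step. C1-C5 rises to a double bond, and C3-C1 and S4-N9 each drop to a single bond. The allyl unit therefore changes its point of attachment, from sulfur at one end to nitrogen at the other. Sulfur ends with two neighbours, and N9 ends with three.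

How high is the saddle point between these two structures? Which number belongs to which kind of energy, and where does the step lead?

What follows is electronic energy at ωB97M-V/def2-TZVP on geometries from B3LYP-D3(BJ)/def2-SVP in the gas phase, with each barrier counted from the reactant at its lowest located minimum, wherever nothing else is named. The calculation places the saddle point at a barrier of 26.7 kcal/mol above the reactant at its lowest located minimum, in electronic energy at ωB97M-V/def2-TZVP//B3LYP-D3(BJ)/def2-SVP in the gas phase. The vibrations enter next, starting with their zero-point energy, and the step then shows a barrier of 25.5 kcal/mol above the reactant at its lowest located minimum, in electronic energy with zero-point energy at ωB97M-V/def2-TZVP//B3LYP-D3(BJ)/def2-SVP in the gas phase. Enthalpy is the next kind of energy, and it places the saddle point at a barrier of 25.4 kcal/mol above the reactant at its lowest located minimum, in enthalpy at ωB97M-V/def2-TZVP//B3LYP-D3(BJ)/def2-SVP in the gas phase. Free energy in the harmonic treatment brings the count to a barrier of 25.8 kcal/mol above the reactant at its lowest located minimum, in free energy (harmonic, 1 atm) at ωB97M-V/def2-TZVP//B3LYP-D3(BJ)/def2-SVP in the gas phase.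

The treatment of low modes after Grimme gives each vibration an entropy between that of a harmonic oscillator and that of a free rotor, closer to the rotor the softer the vibration, while zero-point energy and enthalpy stay harmonic. With that treatment of the low modes, the saddle point lies at a barrier of 25.5 kcal/mol above the reactant at its lowest located minimum, in free energy (low modes after Grimme, 1 atm) at ωB97M-V/def2-TZVP//B3LYP-D3(BJ)/def2-SVP in the gas phase.

The standard state is the remaining choice among these kinds of energy. Harmonic free energy for the molar standard state comes to a barrier of 25.8 kcal/mol above the reactant at its lowest located minimum, in free energy (harmonic, 1 M) at ωB97M-V/def2-TZVP//B3LYP-D3(BJ)/def2-SVP in the gas phase. With the low modes after Grimme, the molar standard state gives a barrier of 25.5 kcal/mol above the reactant at its lowest located minimum, in free energy (low modes after Grimme, 1 M) at ωB97M-V/def2-TZVP//B3LYP-D3(BJ)/def2-SVP in the gas phase.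

What remains is the energy of the product `C=C(C)CN(SCC(=O)OC)C(C)=O` relative to the reactant `C=C(C)C[S@](CC(=O)OC)=NC(C)=O`. The step has a reaction energy that comes to -22.3 kcal/mol between the minima at the two ends of the path, in electronic energy at ωB97M-V/def2-TZVP//B3LYP-D3(BJ)/def2-SVP in the gas phase. The step also shows a reaction energy that comes to -30.1 kcal/mol between the minima at the two ends of the path, in electronic energy at B3LYP-D3(BJ)/def2-SVP in the gas phase.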